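`CC(C)([C:1](N)=[O:9])[CH:6]([OH:3])[CH3:7]`

Bond ledger for this step: C7-C1 forms and O9-H3 forms, while C6-C7 breaks and O3-H3 breaks. Written out with labels, the step is `CC(C)([C:1](N)=[O:9])[CH:6]([OH:3])[CH3:7]>>CC(C)([C:1](N)([OH:9])[CH3:7])[CH:6]=[O:3]`.

Reading the reactant `[CH3:7][CH:6]([OH:3])C(C)(C)[C:1](N)=[O:9]`: C6 carries the hydroxyl group O3-H3 and the methyl group C7. C1 is the amide carbon, double-bonded to O9 and bearing the amino group. C6 and C1 are both attached to the same quaternary carbon, the one with two methyl groups. The methyl C7 leaves C6 and lands on C1, and H3 leaves O3 and lands on O9. C6-O3 rises to a double bond, which leaves an aldehyde at C6. C1-O9 drops to a single bond, and C1 ends up with four single bonds: to the amino group, to the new hydroxyl group, to C7 and to the quaternary carbon. That is the product `CC(N)(O)C(C)(C)C=O`.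

At the saddle point the reacting atoms form a ring of six atoms.

All geometries, the saddle point's and those of the two minima beside it, were optimised at B3LYP-D3(BJ)/def2-SVP; every other level below is a single point on them.

Questions for myself. How high is the barrier for moving a methyl group and a hydrogen in the same step? What does the step cost from minimum to minimum? How far does each number differ at the other levels?

Convention for these notes: unless something else is named, an energy here is an electronic energy at B3LYP-D3(BJ)/def2-SVP in the gas phase, and a barrier is counted from the minimum at the reactant end of the path.

At the geometry's own level the calculation gives a 71.3 kcal/mol barrier in electronic energy above the minimum at the reactant end of the path at B3LYP-D3(BJ)/def2-SVP in the gas phase. Between the end points it finds a 19.3 kcal/mol reaction energy in electronic energy between the minima at the two ends of the path at B3LYP-D3(BJ)/def2-SVP in the gas phase.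

Next level, same basis set. The single points come out as a 72.7 kcal/mol barrier in electronic energy above the minimum at the reactant end of the path at B3LYP/def2-SVP//B3LYP-D3(BJ)/def2-SVP in the gas phase. As for the shift, set against B3LYP-D3(BJ)/def2-SVP, B3LYP/def2-SVP//B3LYP-D3(BJ)/def2-SVP raises the barrier, counted from the minimum at the reactant end of the path, by 1.4 kcal/mol, both in electronic energy in the gas phase. For the end points I note a 19.8 kcal/mol reaction energy in electronic energy between the minima at the two ends of the path at B3LYP/def2-SVP//B3LYP-D3(BJ)/def2-SVP in the gas phase.

Then the third level. Here the computed value is a 76.6 kcal/mol barrier in electronic energy above the minimum at the reactant end of the path at M06-2X/def2-TZVP//B3LYP-D3(BJ)/def2-SVP in the gas phase. The end points are separated by a 17.5 kcal/mol reaction energy in electronic energy between the minima at the two ends of the path at M06-2X/def2-TZVP//B3LYP-D3(BJ)/def2-SVP in the gas phase. For the shift, set against B3LYP-D3(BJ)/def2-SVP, M06-2X/def2-TZVP//B3LYP-D3(BJ)/def2-SVP raises the barrier, counted from the minimum at the reactant end of the path, by 5.3 kcal/mol, both in electronic energy in the gas phase.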